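`C[CH:4](N)[NH:8][CH:2](C)[CH:7](O)O`

What barrier does this step have at each level of theory when the saddle point and the minima beside it stay as optimised at one level?

The reactant is an open chain. C4 carries a methyl group, an amino group, the hydrogen H4 and the nitrogen N8. N8 has a hydrogen of its own and links C4 to C2. C2 carries a methyl group, a hydrogen and C7, and C7 carries two hydroxyl groups and a hydrogen. The reaction as drawn is `C[CH:4](N)[NH:8][CH:2](C)[CH:7](O)O>>C/[C:4](N)=[NH+:8]\[CH-:2]C.O[CH2:7]O`.

Reading the two sides against each other, C7-C2 breaks and C4-H4 breaks, and the new bond C7-H4 forms. The carbon C7 leaves as the molecule `OCO`, with its two hydroxyl groups in place and H4 now attached to it. The other fragment, `C[CH-:2]/[NH+:8]=[C:4](\C)N`, keeps both methyl groups and the amino group, and it is drawn with a positive charge on N8 and a negative charge on C2.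

The saddle point and the minima on both sides were optimised at B3LYP-D3(BJ)/def2-SVP, in gas phase. Every other level is a single point on those geometries. Three questions are open. How high is the barrier at the level of the geometries? What do the other levels give for this saddle point? And by how much, and in which direction, does each of them differ from the level of the geometries?

For the energies here, the level is B3LYP-D3(BJ)/def2-SVP in the gas phase and the energies are given in electronic energy, unless something else is named; a barrier is counted from the minimum at the reactant end of the path. The step has an 89.2 kcal/mol barrier in electronic energy above the minimum at the reactant end of the path at B3LYP-D3(BJ)/def2-SVP in the gas phase. The first single point gives an 89.4 kcal/mol barrier in electronic energy above the minimum at the reactant end of the path at B3LYP/def2-SVP//B3LYP-D3(BJ)/def2-SVP in the gas phase. The second single point yields a 94.0 kcal/mol barrier in electronic energy above the minimum at the reactant end of the path at M06-2X/def2-TZVP//B3LYP-D3(BJ)/def2-SVP in the gas phase. The third comes to a 94.5 kcal/mol barrier in electronic energy above the minimum at the reactant end of the path at ωB97M-V/def2-TZVP//B3LYP-D3(BJ)/def2-SVP in the gas phase.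

Now the reaction energies, in the same order. Between the two ends of this step the calculation finds a reaction energy of 44.3 kcal/mol in electronic energy between the minima at the two ends of the path at B3LYP-D3(BJ)/def2-SVP in the gas phase. The first single point gives a reaction energy of 41.5 kcal/mol in electronic energy between the minima at the two ends of the path at B3LYP/def2-SVP//B3LYP-D3(BJ)/def2-SVP in the gas phase. The second yields a reaction energy of 52.3 kcal/mol in electronic energy between the minima at the two ends of the path at M06-2X/def2-TZVP//B3LYP-D3(BJ)/def2-SVP in the gas phase. The third comes to a reaction energy of 54.2 kcal/mol in electronic energy between the minima at the two ends of the path at ωB97M-V/def2-TZVP//B3LYP-D3(BJ)/def2-SVP in the gas phase.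

That leaves the shifts of the barrier against the level of the geometries, again in the same order. In electronic energy in the gas phase, the change from B3LYP-D3(BJ)/def2-SVP to B3LYP/def2-SVP//B3LYP-D3(BJ)/def2-SVP moves the barrier, counted from the minimum at the reactant end of the path, by 0.3 kcal/mol, which counts as about the same. For the second single point, in electronic energy in the gas phase, the change from B3LYP-D3(BJ)/def2-SVP to M06-2X/def2-TZVP//B3LYP-D3(BJ)/def2-SVP raises the barrier, counted from the minimum at the reactant end of the path, by 4.8 kcal/mol. For the third, in electronic energy in the gas phase, the change from B3LYP-D3(BJ)/def2-SVP to ωB97M-V/def2-TZVP//B3LYP-D3(BJ)/def2-SVP raises the barrier, counted from the minimum at the reactant end of the path, by 5.3 kcal/mol.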